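Which bonds does the step `[CH:9]#[N+:1][NH-:8].C/[CH:5]=[CH:2]/[N+](=O)[O-]>>C[C@H:5]1[CH:9]=[N:1][NH:8][C@@H:2]1[N+](=O)[O-]` make and break, and how does this step stand within its class? As drawn, from left to right, this step is a 1,3-dipolar cycloaddition of a nitrile imine to an alkene.

Two bonds must be made, C9-C5 and N8-C2, and no bond is drawn as broken outright. C9-N1 drops to a double bond, and C5-C2 drops to a single bond. Two molecules stand on the left. One is a chain of three atoms: C9 carries one hydrogen and a triple bond to N1, N1 bears a formal positive charge, and N8 carries one hydrogen and a formal negative charge. The other is an alkene: C5 carries a methyl group and one hydrogen, C2 carries a nitro group and one hydrogen, and the methyl and nitro groups are drawn trans. One molecule stands on the right, a ring of five atoms running C5, C9, N1, N8, C2. N1 and N8 bear no formal charge in it. C5 and C2 are stereocentres, each drawn with a defined configuration.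

One set of geometries, optimised at B3LYP-D3(BJ)/def2-SVP, serves both levels; the comparison is of electronic energies in the gas phase; by reaction energy is meant the difference between the separate, relaxed molecules of the two sides. This step's reaction energy is -65.1 kcal/mol at B3LYP-D3(BJ)/def2-SVP and -70.6 kcal/mol at ωB97M-V/def2-TZVP: the reaction energy shifts by -5.5 kcal/mol. Within the class, over 323 counted steps, the median shift is -5.1 kcal/mol and eight of ten fall between -6.4 kcal/mol and -2.9 kcal/mol; this step is among those counted and lies inside that span. For a further step of this class, its reaction energy at B3LYP-D3(BJ)/def2-SVP less 5.1 kcal/mol stands for the one at ωB97M-V/def2-TZVP, with a margin of 2.2 kcal/mol (how far that span reaches from its median); the margin tells how well the one level can stand in for the other in this class, not how accurate either is. Worked on this step, -65.1 kcal/mol less 5.1 kcal/mol makes -70.2 kcal/mol, against -70.6 kcal/mol at ωB97M-V/def2-TZVP, a gap of 0.4 kcal/mol, inside the margin.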